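`Cl[C:4]#[N+:1][O-:9].COC(=O)[C:3]1=[CH:8]CCC1=O`

Two bonds have to be made here: C4-C8 forms and O9-C3 forms. Nothing is broken outright, but C4-N1 drops to a double bond and C8-C3 drops to a single bond.

One molecule is `Cl[C:4]#[N+:1][O-:9]`. It has four non-hydrogen atoms and carries no hydrogen at all: a chlorine on C4, a triple bond from C4 to N1, and O9 on N1. As drawn, N1 carries the formal plus charge and O9 the formal minus charge.

The other molecule is `COC(=O)[C:3]1=[CH:8]CCC1=O`. Its skeleton is a five-membered ring of carbon atoms, with one ring double bond between C3 and C8. C3 bears the methyl ester group and has no hydrogen. Its other ring neighbour is the ketone carbon, so two carbonyl carbons stand directly on C3. C8 bears one hydrogen, and its other ring neighbour is a methylene carbon. A second methylene carbon closes the way round to the ketone carbon.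

The whole change, atom by atom, is `Cl[C:4]#[N+:1][O-:9].COC(=O)[C:3]1=[CH:8]CCC1=O>>COC(=O)[C@@:3]12C(=O)CC[C@@H:8]1[C:4](Cl)=[N:1][O:9]2`.

The product is `COC(=O)[C@@:3]12C(=O)CC[C@@H:8]1[C:4](Cl)=[N:1][O:9]2`, a bicycle. A new ring of five atoms runs through C3, C8, C4, N1 and O9, and it shares C3 and C8 with the old carbon ring. C4 keeps its chlorine and now stands in the new ring next to N1. The formal charges on N1 and O9 are gone from the drawing. C3 ends up with four non-hydrogen neighbours: the methyl ester group, the ketone carbon, C8 and the ring oxygen O9. C8 keeps its hydrogen and its methylene neighbour, and it now carries C4 as well. The ketone and both methylene carbons stay in the old ring, and C3 and C8 are both drawn as stereocentres.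

This reaction's class has a card, which rests on 31 reactions of our own computing; each is, as drawn, a 1,3-dipolar cycloaddition of a nitrile oxide to an alkene, and has a path that joins its two ends; all of them pair a nitrile oxide with a cyclic enone, and have 13 to 17 non-hydrogen atoms in all. The level is ωB97M-V/def2-TZVP//B3LYP-D3(BJ)/def2-SVP in the gas phase, the energies are electronic, and a barrier counts from the separated molecules. The card's median barrier is 11.9 kcal/mol, and eight of ten of its barriers lie between 7.8 kcal/mol and 14.8 kcal/mol. With each member left out in turn, the median of the others misses its barrier by 2.2 kcal/mol on the mean and comes within two kcal/mol for 58% of them. For this reaction the estimate, the median of the other members, is 11.9 kcal/mol. Calculated, the barrier is 7.8 kcal/mol. Against the card's middle eight tenths this barrier lies at the span's lower edge. The estimate missed by 4.1 kcal/mol, too high; that is larger than the card's mean error of 2.2 kcal/mol. At the saddle point, C4-C8 measures 2.10 Å to 2.29 Å in eight of ten of the card's reactions, 2.20 Å by the card's estimate and 2.17 Å in the calculation; O9-C3 measures 2.11 Å to 2.58 Å in eight of ten of the card's reactions, 2.36 Å by the card's estimate and 2.48 Å in the calculation. By how far its bonds have changed, this is an early transition state.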